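The forecaster in this case had the drawn structures, the bonds that change, the level, the medium and the quantities asked for. It had no energy and no geometry of the saddle point, and it saw no number from the calculation.

The step is drawn as `c1cc(F)ccc1/[N:9]=[CH:7]/[C@@]12O[C@@H]1C[C@@H](CC2)C(C)=C.O=[C:1]([OH:4])[C@@H]1CCC[N:2]1/[CH:10]=[CH:5]\C>>c1(ccc(cc1)F)[NH:9][C@@H:7]([C@H:5](/[CH:10]=[N+:2]1\CCC[C@H]1[C:1]([O-:4])=O)C)[C@@]12[C@@H](C[C@@H](CC1)C(C)=C)O2`. The drawing shows an addition of a proline enamine to an imine.

On the left stands the substrate, in which C7 is doubly bonded to N9 and N9 carries a fluorophenyl ring. C7 is attached to a ring carbon of the epoxide, and that carbon bears no hydrogen. Beside it stands the propanal proline enamine, in which C5 is doubly bonded to C10 and C10 is bonded to the ring nitrogen N2. The same molecule holds a carboxylic acid, with H4 on O4. Two bonds form, C7-C5 and N9-H4, and one breaks, H4-O4. The product has C10 doubly bonded to a positively charged N2, with C5-C10 and C7-N9 now single bonds, and carries a carboxylate on the same molecule.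

The forecaster pictured C5 attacking C7 while the acid handed H4 to N9. It reasoned that charge separation in the gas phase would be paid for only by the contact between iminium and carboxylate. It concluded that H4 should be mostly transferred to N9 in the transition state and that O4 should share it. The forecaster expected protonation to make C7 much more electrophilic. It inferred that C7-C5 could then remain fairly long. The forecaster reasoned that the contact between the two partners would offset much of the intrinsic cost. It expected the substituted ring carbon beside C7 and the methyl on C5 to add to that cost. The forecaster judged that the separation of charge would add to it as well. It guessed a positive barrier and gave a figure for it, along with one length each for C7-C5 and N9-H4.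

OrbMol v2 (a neural network potential) gave the coordinates and energies. Energies are gas-phase electronic energy, measured from the isolated molecules, where nothing else is named.

The two sides of the equation are separated by a -13.5 kcal/mol reaction energy between the separate, relaxed molecules of the two sides. For the step itself the computation gives a barrier of 2.5 kcal/mol, and the blind forecast of 8.0 kcal/mol for the barrier came out 5.5 kcal/mol too high. The barrier belongs to one initial conformer.

Now the geometry and the bonding of the saddle point. The acid enters with H4-O4 of length 0.99 Å at the reactant end, set beside an H4-O4 length of 1.41 Å at the saddle. GFN2-xTB yielded the bond orders, of Wiberg's kind. The three bonds drawn as changing carry C7-C5 with a bond order of 0.26 at the transition state, N9-H4 with a bond order of 0.65 and H4-O4 with a bond order of 0.22. The enamine unit contributes C10-C5 with a bond order of 1.47 and N2-C10 with a bond order of 1.36. The imine and the carboxyl group contribute C7-N9 with a bond order of 1.46 and O4-C1 with a bond order of 1.35.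

The new carbon-carbon bond stands with C7-C5 of length 1.58 Å at the product end. Its counterpart is C7-C5 at 2.30 Å at the saddle point, and the forecast of 2.05 Å for C7-C5 ended up 0.25 Å too short.

The new bond from nitrogen to the proton comes with an N9-H4 distance of 1.03 Å at the product end of the path. For the proton between its two heavy atoms, the other figure is N9-H4 at 1.12 Å in the transition state. The guess of 1.20 Å for N9-H4 came out 0.08 Å too long. The potential imitates ωB97M-V/def2-TZVPD. A correction fitted to DFT on related steps lowered the energy of the saddle point by three tenths of a kcal/mol.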